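`C[S@@:7](=O)[O:3][CH2:6][C:1](Oc1ccccc1)=[CH2:9]`

One bond has to be made, C9-S7, and one has to be broken, C6-O3: `C[S@@:7](=O)[O:3][CH2:6][C:1](Oc1ccccc1)=[CH2:9]>>C[S@:7](=O)([CH2:9][C:1](Oc1ccccc1)=[CH2:6])=[O:3]`.

The step drawn here, read from left to right, is a [2,3] rearrangement of an allyl sulfinate to an allyl sulfone.

On the left, S7 carries a methyl group, a doubly bonded oxygen and O3, and O3 links it through a single bond to the methylene carbon C6. C6 is attached to C1, which bears a phenoxy group and a double bond to the terminal methylene carbon C9. The chain from sulfur to the end of the alkene runs S7, O3, C6, C1, C9, and at the saddle point these reacting atoms form a ring of five atoms. In the product, the new C9-S7 bond ties sulfur directly to carbon. O3-S7 rises to a double bond, so S7 now bears the methyl group, C9 and two doubly bonded oxygens. C9-C1 drops to a single bond and C1-C6 rises to a double bond, which makes C6 the terminal methylene carbon and C9 the methylene carbon between sulfur and C1.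

Electronic energies in the gas phase, barriers from the reactant at its lowest located minimum; both levels on geometries from B3LYP-D3(BJ)/def2-SVP. The barrier of this step: 39.9 kcal/mol at B3LYP/def2-SVP; 38.1 kcal/mol at B3LYP-D3(BJ)/def2-SVP; the move, -1.8 kcal/mol. In its class, 38 steps computed alike, the same change comes to -1.1 kcal/mol in the median and to between -2.2 kcal/mol and -0.3 kcal/mol in eight of ten: this step lies inside that span. For a next step of this class computed alike, add the class's median to its barrier at B3LYP/def2-SVP and allow 1.1 kcal/mol either way for the barrier at B3LYP-D3(BJ)/def2-SVP: of the steps counted, eight of ten or more bear that out. This step itself: 39.9 kcal/mol at B3LYP/def2-SVP against 38.1 kcal/mol at B3LYP-D3(BJ)/def2-SVP, 1.8 kcal/mol apart; with the median added 38.8 kcal/mol, 0.7 kcal/mol apart: within the allowance. The 38 steps counted do not include this step.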